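In `[N-:3]=[N+:8]=[O:2].COB(OC)/[CH:1]=[CH:5]/C>>COB(OC)[C@@H:1]1[O:2][N:8]=[N:3][C@H:5]1C`, O2-C1 and N3-C5 are the new bonds to be made, O2-N8 drops to a single bond, and C1-C5 drops to a single bond. As drawn, from left to right, this step is a 1,3-dipolar cycloaddition of nitrous oxide to an alkene. Nitrous oxide, `[N-:3]=[N+:8]=[O:2]`, is a chain of three atoms, N3, N8 and O2, with a double bond drawn on each side of the central N8; the formal plus charge stands on N8 and the formal minus charge on the end atom N3. The alkene, `C/[CH:5]=[CH:1]/B(OC)OC`, carries at C1 a boron atom with two methoxy groups and at C5 a methyl group, and each of these two carbons also holds one hydrogen. The boron and methyl substituents are drawn trans across the double bond. The product, `COB(OC)[C@@H:1]1[O:2][N:8]=[N:3][C@H:5]1C`, is an uncharged five-membered ring made up of C1, O2, N8, N3 and C5. In it, C1 holds boron and O2, while C5 holds the methyl group and N3. The geometries come from B3LYP-D3(BJ)/def2-SVP; the barriers, electronic energies in the gas phase, count from the separated molecules. -5.5 kcal/mol: by so much this step's barrier moves from B3LYP/def2-SVP, 27.2 kcal/mol, to B3LYP-D3(BJ)/def2-SVP, 21.7 kcal/mol. The moves of 284 steps computed alike in its class have the median -5.6 kcal/mol; eight of ten of those steps lie between -6.5 kcal/mol and -4.7 kcal/mol: this step lies inside that span. For a next step computed alike, put the B3LYP-D3(BJ)/def2-SVP barrier at the B3LYP/def2-SVP barrier plus the class's median, allowance 0.9 kcal/mol: eight of ten or more of the counted steps lay inside. Taken as it is, this step's barrier at B3LYP/def2-SVP misses the one at B3LYP-D3(BJ)/def2-SVP by 5.5 kcal/mol; adding the median gives 21.6 kcal/mol and leaves 0.1 kcal/mol: within the allowance. This step belongs to the 284 steps counted.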